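Let us put on the board what the forecaster could see, and what not. It saw the reactant `NC(=O)[CH:9]([CH:7]=[C:3]=O)[CH3:5]` and the product `NC(=O)/[CH:9]=[CH:7]/[C:3](=O)[CH3:5]`, the list of bonds that change, the level and the medium. It saw no number of the calculation.

We read the drawings ourselves. In the reactant the methyl carbon C5 is bonded to C9, and C9 also bears the amide group and C7. C7 is doubly bonded to C3, and C3 is doubly bonded to oxygen. In the product C5 is bonded to C3. C5-C3 forms. C5-C9 breaks. C9-C7 rises to a double bond, and C3-C7 drops to a single bond. The reacting atoms C5, C9, C7 and C3 make a ring of four atoms at the saddle point.

Now the forecast. The forecaster reasoned that a methyl shift of this kind should be costly, because a methyl group could not easily spread out the electrons of the breaking bond. It expected the bridging carbon to sit partially bonded to both neighbours. Two things should soften the cost, in the forecaster's view. The forecaster thought that C3 would attract the incoming methyl group. The forecaster argued that the amide group on C9 could take up the negative character left on C9. It also expected energy to be released, which should pull the barrier down. For the geometry, the forecaster pictured two partial bonds of comparable length, and it expected C5-C3 to be the slightly shorter one because of the pull of C3. The forecaster judged that the transition state would be central.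

Then we turn to the saddle point itself. The calculation gives C5-C3 at 2.10 Å and C5-C9 at 2.27 Å at the transition state. Before we speak of bond orders, a word on what they are: the charges are IAO charges and the bond orders are of Wiberg's kind, in the IAO basis, at B3LYP-D3(BJ)/def2-SVP on the data set's geometries. The migrating methyl carbon shows a C5-C3 bond order of 0.42 at the transition state and a C5-C9 bond order of 0.39. On how much each has changed: C5-C3 has made 42% of its change in bond order, and C5-C9 has made 61% of its change in bond order. For the pair as a whole, on average the two forming and breaking bonds stand at 52% of their change in bond order. Along the backbone the calculation gives a C9-C7 bond order of 1.32 and a C3-C7 bond order of 1.42. For the charges we find -0.52 e on C5, -0.04 e on C9 and 0.39 e on C3.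

Now we need energies, and a convention for them: what follows is electronic energy at B3LYP-D3/TZVP in the gas phase wherever nothing else is named, with each barrier counted from the reactant as the data set optimised it on its own. The RGD1 data set gives the energies, at B3LYP-D3/TZVP; ours, on the set's geometries, are the bond orders and charges, at B3LYP-D3(BJ)/def2-SVP; the set assigned the saddle point to this reaction with a trained classifier, and it reports no path followed from it at a DFT level. The calculation gives a barrier in electronic energy at B3LYP-D3/TZVP in the gas phase (above the reactant as the data set optimised it on its own) that comes to 79.0 kcal/mol. Between the two sides it gives a reaction energy of -6.6 kcal/mol in electronic energy at B3LYP-D3/TZVP in the gas phase (between the molecules of the two sides, each as the data set optimised it on its own). For the way back it gives a reverse barrier of 85.6 kcal/mol in electronic energy at B3LYP-D3/TZVP in the gas phase (above the product as the data set optimised it on its own).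

We go through the verdicts item by item. On the forming bond: the blind forecast of 2.05 Å for C5-C3 at the transition state was 0.05 Å too short, which counts as a hit. On the breaking bond: the forecast of 2.10 Å for C5-C9 was 0.17 Å too short. On the look of the saddle point: the blind forecast that the transition state would be central holds: the transition state is central. On the height: the blind forecast of 52.0 kcal/mol for the barrier in electronic energy at B3LYP-D3/TZVP in the gas phase (above the reactant as the data set optimised it on its own) was 27.0 kcal/mol too low.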